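Which groups sit on the reacting atoms in `[N-:3]=[N+:1]=[O:2].FC(F)C[C:4]#[CH:7]>>FC(F)C[c:4]1[o:2][n:1][n:3][cH:7]1`?

As drawn, from left to right, this step is a 1,3-dipolar cycloaddition of nitrous oxide to an alkyne.

In nitrous oxide, `[N-:3]=[N+:1]=[O:2]`, the chain runs N3, N1, O2: N3 carries the formal negative charge, N1 the formal positive one, and N3 and O2 are the two ends. In the alkyne, `[CH:7]#[C:4]CC(F)F`, C7 bears a hydrogen, and C4 bears a methylene group whose other neighbour is a carbon with two fluorines and one hydrogen.

Which bonds change? O2-C4 forms between the oxygen end and the substituted alkyne carbon, and N3-C7 forms between the nitrogen end and the carbon with the hydrogen. C4-C7, a triple bond in the alkyne, and O2-N1, a double bond in nitrous oxide, become bonds of the five-membered ring of the product, `FC(F)Cc1cnno1`.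

As its zero a barrier has the separated molecules; every barrier here is an electronic energy at B3LYP-D3(BJ)/def2-SVP; the geometries are those optimised in the gas phase, and a solvent model enters by single-point energies on them.

This step's barrier stands at 23.0 kcal/mol in the gas phase and at 24.0 kcal/mol in a conductor-like polarizable continuum model of toluene, and the shift is +1.0 kcal/mol.

Taking the 99 counted steps of the class together, the shifts centre on a median of +1.0 kcal/mol, with eight of ten inside +0.8 kcal/mol to +1.3 kcal/mol; this step, itself counted, lies within that span.

With a further step of the class in view, to get the barrier in the conductor-like model of toluene, add 1.0 kcal/mol to the one in the gas phase; the margin that goes with the estimate is 0.3 kcal/mol (so far does the span reach from its median); the margin is as wide as the shift scatters in the class and says nothing of a model's accuracy.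

For the step at hand, 23.0 kcal/mol plus 1.0 kcal/mol gives 24.0 kcal/mol, the very value computed in the conductor-like model of toluene, to the tenth; with nothing added the gap would be 1.0 kcal/mol.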